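Start with the ring of atoms in which the bonds change, as the drawn step lays it out: `CC(=O)O/[CH:8]=[CH:5]/[CH:2]=[CH2:1].C[C:3](C)=[CH:6][N+](=O)[O-]>>CC(=O)O[C@@H:8]1[CH:5]=[CH:2][CH2:1][C:3](C)(C)[C@H:6]1[N+](=O)[O-]`. Six atoms make up that ring at the transition state: C1, C2, C5 and C8 of the molecule with the ester group, C3 and C6 of the molecule with the nitro group. C8 carries the ester oxygen, C6 the nitro group, and C3 two methyl groups. C1-C3 forms, and C8-C6 forms. C2-C5 rises to a double bond. C1-C2 drops to a single bond, C5-C8 drops to a single bond, and C3-C6 drops to a single bond. As drawn, from left to right, this step is a Diels-Alder reaction. The transition state is exo, with the nitro group as the reference group.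

A sceptic now asks what "the barrier" of this step actually denotes. Which kind of energy is meant? Counted from where? At which level of theory, and in which medium? And if one of those choices changes, how far does the number move?

Those answers have to be fixed before any number is worth reading. Unless the sentence names something else, read every energy as electronic energy at ωB97M-V/def2-TZVP on geometries from B3LYP-D3(BJ)/def2-SVP in the gas phase and every barrier as measured from the separated molecules. With that settled, the calculation gives an 18.4 kcal/mol barrier above the separated molecules, in electronic energy at ωB97M-V/def2-TZVP//B3LYP-D3(BJ)/def2-SVP in the gas phase.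

Is that the one value this saddle point has? The test is to keep the structures and exchange the level. On the geometries optimised at B3LYP-D3(BJ)/def2-SVP, the saddle point's and those of the minima on both sides, the barrier in electronic energy above the separated molecules in the gas phase comes to 10.9 kcal/mol at B3LYP-D3(BJ)/def2-SVP, 10.8 kcal/mol at B3LYP-D3(BJ)/6-31G(d), 9.9 kcal/mol at PBE0-D3(BJ)/def2-SVP, 20.5 kcal/mol at ωB97X-D/def2-TZVP and 18.4 kcal/mol at ωB97M-V/def2-TZVP.

A shift needs a reference, and the reference here is the level that supplied the geometries. What happens with the same functional on another basis set? With B3LYP-D3(BJ)/def2-SVP as the reference, B3LYP-D3(BJ)/6-31G(d)//B3LYP-D3(BJ)/def2-SVP moves the barrier, counted from the separated molecules, by no more than 0.1 kcal/mol, in electronic energy in the gas phase: the two values count as about the same. And with another functional and another basis set at once? With B3LYP-D3(BJ)/def2-SVP as the reference, ωB97X-D/def2-TZVP//B3LYP-D3(BJ)/def2-SVP gives a barrier, counted from the separated molecules, that is 9.6 kcal/mol higher, in electronic energy in the gas phase.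

The medium is the last question: what does a continuum around the molecules do to the barrier? Going from the gas phase to a conductor-like polarizable continuum model of acetonitrile at B3LYP-D3(BJ)/def2-SVP, in electronic energy, raises the barrier, counted from the separated molecules, by 1.3 kcal/mol, and going from the gas phase to the SMD (solvation model based on density) continuum model of acetonitrile at B3LYP-D3(BJ)/def2-SVP, in electronic energy, raises the barrier, counted from the separated molecules, by 1.1 kcal/mol. Next comes the other solvent, in the same two continuum models. Going from the gas phase to a conductor-like polarizable continuum model of toluene at B3LYP-D3(BJ)/def2-SVP, in electronic energy, moves the barrier, counted from the separated molecules, by 0.9 kcal/mol: the two values count as about the same, and going from the gas phase to the SMD (solvation model based on density) continuum model of toluene at B3LYP-D3(BJ)/def2-SVP, in electronic energy, raises the barrier, counted from the separated molecules, by 1.4 kcal/mol.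

Where does the step lead, once the new ring stands? The step has a reaction energy of -36.3 kcal/mol between the minima at the two ends of the path, in electronic energy at B3LYP-D3(BJ)/def2-SVP in the gas phase. The computed path has a reaction energy of -41.7 kcal/mol between the minima at the two ends of the path, in electronic energy at ωB97M-V/def2-TZVP//B3LYP-D3(BJ)/def2-SVP in the gas phase.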